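`C1C[N+:4]([O-:3])=[CH:6]C1.C[C:1]([N+](=O)[O-])=[CH2:7]`

What happens to the barrier of this ring-forming step when the nitro group on C1 is replaced by a formyl group?

Good question; let us begin with the drawing. The nitro reaction is `C1C[N+:4]([O-:3])=[CH:6]C1.C[C:1]([N+](=O)[O-])=[CH2:7]>>C[C@:1]1([N+](=O)[O-])[C@H:6]2CCC[N:4]2[O:3][CH2:7]1`. Its alkene is `[CH2:7]=[C:1](C)[N+](=O)[O-]`, and the other molecule, `[O-:3][N+:4]1=[CH:6]CCC1`, is common to both reactions. On C1 sit a methyl group and the nitro group, while C7, the other end of the double bond, carries only its two hydrogens. In the second reaction the alkene is `[CH2:7]=[C:1](C)C=O`: the methyl group stays and a formyl group takes the place of the nitro group. Nothing else is changed. Two bonds form in each reaction, C6-C1 and O3-C7, and the new ring closes through O3, N4, C6, C1 and C7. The varied group therefore sits directly on C1, an atom that gains a bond.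

Now, here is what one would expect from the structures. The forecaster reasoned that the group on the alkene would govern the barrier by pulling electron density from the double bond. It thought the nitro group would be a considerably stronger acceptor than the formyl group. It assumed the two groups would make roughly equal demands on space at C1, and it judged that this factor would cancel. The forecaster concluded that the nitro member would have the lower barrier, and it guessed a definite gap between the two.

Unless something else is named, an energy here is an electronic energy at ωB97M-V/def2-TZVP on geometries from B3LYP-D3(BJ)/def2-SVP in the gas phase and a barrier is counted from the separated molecules. On the direction of the effect, the blind forecast that the nitro member would have the lower barrier holds: the barrier in electronic energy above the separated molecules at ωB97M-V/def2-TZVP//B3LYP-D3(BJ)/def2-SVP in the gas phase for the formyl member, 6.5 kcal/mol, is higher than that for the nitro member, 1.6 kcal/mol. The blind forecast of 2.5 kcal/mol for the gap by which the nitro member would lie below the other, both barriers taken in electronic energy above the separated molecules at ωB97M-V/def2-TZVP//B3LYP-D3(BJ)/def2-SVP in the gas phase, came out 2.4 kcal/mol too small. Put as one figure, the barrier in electronic energy above the separated molecules at ωB97M-V/def2-TZVP//B3LYP-D3(BJ)/def2-SVP in the gas phase of the nitro member lies 4.9 kcal/mol below that of the formyl member.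

Now look at each transition state in turn. The varied group stands on C1. The bond to ask about next is C6-C1. C6-C1 at the transition state of the nitro member, 2.38 Å, is longer than that bond at the transition state of the formyl member, 2.33 Å. For the measure to set beside the length, by bond order is meant the Wiberg bond order in the IAO basis, at B3LYP-D3(BJ)/def2-SVP. On this scale, C6-C1 stands at 26% of its change in bond order at the transition state of the nitro member, and C6-C1 stands at 31% of its change in bond order at the transition state of the formyl member.

The second bond to look at is O3-C7, which joins the oxygen to C7, one atom away from the varied group. O3-C7 at the transition state of the nitro member, 1.76 Å, is shorter than that bond at the transition state of the formyl member, 1.81 Å. In bond order, the share of its change in bond order that O3-C7 has made at the transition state of the formyl member, 56%, and that at the transition state of the nitro member, 58%, are about the same. Taking the nitro member by itself, at the transition state of the nitro member, O3-C7 is further along than C6-C1. For the place of the saddle point on the path, the transition state is central in both members.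

Where the step ends, the reaction energy in electronic energy between the separate, relaxed molecules of the two sides at ωB97M-V/def2-TZVP//B3LYP-D3(BJ)/def2-SVP in the gas phase for the nitro member, -31.3 kcal/mol, is lower than that for the formyl member, -25.9 kcal/mol. Finally, the barrier in electronic energy above the separated molecules at B3LYP-D3(BJ)/def2-SVP in the gas phase for the formyl member, 2.2 kcal/mol, is higher than that for the nitro member, -3.1 kcal/mol.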